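Student: How high is the barrier when this azide meets this alkyne, and what margin do I keep on a further reaction of the same class?

Tutor: Start with what the drawing puts on the reacting atoms, `N#CC[N:8]=[N+:7]=[N-:1].c1ccc([C:9]#[CH:3])nc1>>N#CC[n:8]1[n:7][n:1][cH:3][c:9]1-c1ccccn1`: a methylene group bearing a cyano group sits on N8 of the azide, a pyridine ring sits on C9 of the alkyne, and a hydrogen sits on C3. As drawn, from left to right, this step is a 1,3-dipolar cycloaddition of an azide to an alkyne. Take the two molecules one at a time. The azide, `N#CC[N:8]=[N+:7]=[N-:1]`, has a chain of three nitrogens: N8 at the inner end, bonded to the methylene carbon, N7 in the middle with a formal plus charge, and N1 at the free end with a formal minus charge. As drawn, a double bond joins N8 to N7 and another joins N7 to N1. The alkyne, `[CH:3]#[C:9]c1ccccn1`, has a triple bond between C9 and C3, and C3 is the terminal carbon. The pyridine ring has six atoms, one of them nitrogen, and its link to the alkyne stands at the carbon next to that nitrogen.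

Now the changes. The two ends of the azide chain meet the two carbons of the alkyne. N8-C9 forms, a new bond between the nitrogen bearing the methylene group and the carbon bearing the pyridine ring. N1-C3 forms, a new bond between the free end of the chain and the terminal carbon. Two bonds form and none breaks, and every atom of both molecules stays in the product. The cyano group and the pyridine ring keep their own bonds as drawn.

The product, `N#CC[n:8]1[n:7][n:1][cH:3][c:9]1-c1ccccn1`, holds a new five-membered ring of three nitrogens and two carbons. In it N8 bears the methylene group with its cyano group, C9 bears the pyridine ring, and C3 bears its hydrogen. C9-C3, triple in the alkyne, is now a ring bond.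

In this class two molecules meet at the saddle point; level, geometries and harmonic frequencies: B3LYP-D3(BJ)/def2-SVP; ideal gases, 298.15 K, 1 atm each; barriers count from the separated molecules. The Gibbs free energy of activation is the electronic barrier plus the changes in zero-point energy and thermal enthalpy, plus the entropy term, which is minus the temperature times the change in entropy. This reaction's barrier: 8.8 kcal/mol in electronic energy, 21.6 kcal/mol in free energy; the correction is +12.8 kcal/mol. The entropy term alone comes to +12.4 kcal/mol: at the saddle point two molecules move as one unit, and free motion has turned into vibration. Four in five of 132 counted reactions of the class show a correction from +11.5 kcal/mol to +14.1 kcal/mol, median +12.4 kcal/mol; here it lies inside that range. Among these reactions a correction of +12.4 kcal/mol brought the electronic barrier to the one in free energy, within a margin of 1.7 kcal/mol, in at least four cases in five. Here: 8.8 kcal/mol plus 12.4 kcal/mol makes 21.2 kcal/mol, against 21.6 kcal/mol computed: 0.4 kcal/mol apart, inside the margin.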